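Start with the drawing and the groups on the atoms that react: `C[CH:9]=[N+:3]=[N-:2].O=[N+]([O-])c1ccc([C:1](c2ccccc2)=[S:7])cc1>>C[C@@H:9]1[N:3]=[N:2][C@@:1](c2ccccc2)(c2ccc([N+](=O)[O-])cc2)[S:7]1`. As drawn, from left to right, this step is a 1,3-dipolar cycloaddition of a diazo compound to a thiocarbonyl group. The other way round in which these two partners could join is not computed here, so this calculation says nothing on which way round is preferred. The molecule on the left is diazoethane. Its carbon C9 carries a methyl group and one hydrogen, and it is double-bonded to N3, which bears the formal positive charge, while the end nitrogen N2 bears the formal negative charge. The methyl group is the sole carbon substituent on C9, so that carbon keeps one hydrogen as drawn. Its partner is a diaryl thioketone, with carbon C1 double-bonded to sulfur S7. Two aryl rings sit directly on C1: a plain phenyl ring and a phenyl ring with a nitro group para to C1. Both rings are bonded to C1, so that carbon bears no hydrogen. The right side of the arrow is one molecule, a five-membered ring made of one sulfur, two nitrogens and two carbons. Two bonds are new there: C9-S7 forms between the diazo carbon and the sulfur, and N2-C1 forms between the end nitrogen and the thiocarbonyl carbon. C9-N3 drops to a single bond. S7-C1 drops to a single bond. The formal charges on N3 and N2 are gone on the product side. C9 and C1 are both stereocentres in the product, and the drawing gives each a defined configuration. The two reaction energies told here are taken between the separate, relaxed molecules of the two sides, as the product side's energy less the reactant side's; a single level serves throughout, B3LYP-D3(BJ)/def2-SVP in the gas phase, for geometries and harmonic frequencies too; throughout this class two molecules become one; free energies are for ideal gases at 298.15 K, each species at 1 atm. This step's reaction energy is -26.8 kcal/mol in electronic energy and -9.8 kcal/mol in free energy: a correction of +17.0 kcal/mol. By itself the entropy term is +14.7 kcal/mol: of two molecules' translation and rotation only one molecule's is left in the product; zero-point energy and thermal enthalpy make up the other +2.3 kcal/mol of the correction. Over 22,021 computed steps of every class in which two molecules become one (up to 28 non-hydrogen atoms), the corrections have their median at +18.1 kcal/mol; +16.1 kcal/mol to +19.7 kcal/mol holds four in five; a step of an unknown class can go by this: add 18.1 kcal/mol to its electronic reaction energy, give or take 2.0 kcal/mol. The margin is too narrow for some kinds of joining, though, whose correction is only about 15 kcal/mol. Counting this class alone, 71 steps give a median correction of +17.6 kcal/mol, four in five between +16.5 kcal/mol and +18.5 kcal/mol; the step told here stands inside that range. To estimate the reaction energy in free energy of a further step of this class, add 17.6 kcal/mol to its electronic reaction energy and allow 1.1 kcal/mol, that range's farthest reach from its median; the two margins come from how far the corrections scatter; the error of the level itself is in neither. This step by the coarser rule: -8.7 kcal/mol, against -9.8 kcal/mol from the calculation, a gap of 1.1 kcal/mol, inside that rule's margin of 2.0 kcal/mol. The class's rule yields -26.8 kcal/mol plus 17.6 kcal/mol, that is -9.2 kcal/mol, and leaves 0.6 kcal/mol to the computed -9.8 kcal/mol: inside the class's margin of 1.1 kcal/mol; on this step the class's rule is the closer of the two. With the geometries unchanged, a better level, ωB97M-V/def2-TZVP, gives this step an electronic reaction energy of -34.5 kcal/mol.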